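Look at what is drawn before you reach for any energy. One molecule is `C/[CH:5]=[S+:9]/[O-:1]`: a methyl group and a hydrogen sit on C5, and C5 is doubly bonded to S9, which bears a positive formal charge and carries O1 with a negative one. The other is `CO[C:4]#[CH:3]`: a methoxy group sits on C4, a hydrogen sits on C3, and a triple bond joins C3 and C4.

Where can these two join? Each molecule offers two ends, which gives two ways to close a ring, and each way gives a ring of five atoms. Take the substituted carbon at carbon path, `C/[CH:5]=[S+:9]/[O-:1].CO[C:4]#[CH:3]>>CO[C:4]1=[CH:3][O:1][S:9][C@@H:5]1C`: C5-C4 forms, O1-C3 forms, and the product is `COC1=COS[C@@H]1C`. Now take the substituted carbon at oxygen path, `C/[CH:5]=[S+:9]/[O-:1].CO[C:4]#[CH:3]>>CO[C:4]1=[CH:3][C@H:5](C)[S:9][O:1]1`: C5-C3 forms, O1-C4 forms, and the product is `CO[C:4]1=[CH:3][C@H:5](C)[S:9][O:1]1`. On both, C5-S9 drops to a single bond and C3-C4 drops to a double bond.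

What would you expect from the structures alone? The forecaster reasoned that the methoxy oxygen would donate its lone pair into the triple bond. The forecaster thought that C3 would be the nucleophilic end and that C4 would be the electron-poor end. The forecaster judged that C5 would be the electrophilic end of the other molecule and that O1 would be its nucleophilic end. The forecaster argued that matching these ends would pair C3 with C5 and O1 with C4. The forecaster also reasoned that the rival path would force the methyl-bearing C5 onto the methoxy-bearing C4 and that this mismatch would raise its barrier. The forecaster expected that the substituted carbon at oxygen path would have the lower barrier, and the forecaster guessed a size for the gap between the two.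

Energies are given in electronic energy at ωB97M-V/def2-TZVP//B3LYP-D3(BJ)/def2-SVP in the gas phase, unless something else is named, and a barrier is counted from the separated molecules. Now the two barriers: the blind forecast that the substituted carbon at oxygen path would have the lower barrier holds: the barrier in electronic energy above the separated molecules at ωB97M-V/def2-TZVP//B3LYP-D3(BJ)/def2-SVP in the gas phase on the substituted carbon at oxygen path, 17.1 kcal/mol, is lower than that on the substituted carbon at carbon path, 21.1 kcal/mol. And the gap? The barrier in electronic energy above the separated molecules at ωB97M-V/def2-TZVP//B3LYP-D3(BJ)/def2-SVP in the gas phase of the substituted carbon at carbon path lies 4.0 kcal/mol above that of the substituted carbon at oxygen path. The blind forecast of 4.0 kcal/mol for the gap by which the substituted carbon at oxygen path would lie below the other, both barriers taken in electronic energy above the separated molecules at ωB97M-V/def2-TZVP//B3LYP-D3(BJ)/def2-SVP in the gas phase, came out exactly right, which counts as a hit. Where does that leave the fork? The substituted carbon at oxygen path is favoured over the substituted carbon at carbon path, of the paths computed.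

Now walk each path to its transition state, where the reacting atoms form a ring of five atoms on both paths. You need one convention for what comes next: the bond orders are of Wiberg's kind, in the IAO basis, at B3LYP-D3(BJ)/def2-SVP. What do the forming bonds look like there? Take the substituted carbon at carbon path, whose saddle point has lengths of 2.19 Å for C5-C4 and 2.22 Å for O1-C3 at the transition state of the substituted carbon at carbon path. At that point, the two forming bonds have made 30% of their change in bond order on average, and the calculation assigns a synchronicity of 0.86 at the transition state of the substituted carbon at carbon path. Turn to the substituted carbon at oxygen path, whose optimised structure shows lengths of 1.98 Å for C5-C3 and 3.17 Å for O1-C4 at the transition state of the substituted carbon at oxygen path. Here, the two forming bonds have made 28% of their change in bond order on average, alongside a synchronicity of 0.40 at the transition state of the substituted carbon at oxygen path. Which of its two bonds has moved on? At the transition state of the substituted carbon at oxygen path, C5-C3 is further along than O1-C4.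

Set the two saddle points side by side. How far have the forming bonds come? The mean share of their change in bond order that the two forming bonds have made at the transition state of the substituted carbon at oxygen path, 28%, and that at the transition state of the substituted carbon at carbon path, 30%, are about the same. And the synchronicity? The synchronicity at the transition state of the substituted carbon at carbon path, 0.86, is larger than that at the transition state of the substituted carbon at oxygen path, 0.40. Where do the saddle points stand on their paths? The transition state is early in both paths.

What about the products on the far side? The reaction energy in electronic energy between the separate, relaxed molecules of the two sides at ωB97M-V/def2-TZVP//B3LYP-D3(BJ)/def2-SVP in the gas phase on the substituted carbon at carbon path, -56.6 kcal/mol, is higher than that on the substituted carbon at oxygen path, -63.9 kcal/mol. Last, look at the fork once more: the barrier in electronic energy above the separated molecules at B3LYP-D3(BJ)/def2-SVP in the gas phase on the substituted carbon at oxygen path, 4.8 kcal/mol, is lower than that on the substituted carbon at carbon path, 10.8 kcal/mol.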